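Let us look at what is on the board: `C[C:3]1=[CH:5][CH:2]=[CH:6]C1.CC(=O)[C:7]#[CH:9]>>CC(=O)[C:7]1=[CH:9][C@:3]2(C)C[C@H:6]1[CH:2]=[CH:5]2`. A methyl group sits on C3, and C6, at the other end of the ring's two double bonds, carries a hydrogen. A methylene joins C3 and C6 inside the five-membered ring. On the other molecule an acetyl group sits on C7, C9 carries a hydrogen, and a triple bond joins the two. Two bonds form, C3-C9 and C6-C7. C5-C2 rises to a double bond, while C3-C5 and C2-C6 drop to single bonds, and the triple bond C9-C7 becomes a double bond.

The step drawn here, read from left to right, is a Diels-Alder reaction with an alkyne as the dienophile. Turning an acyl group about its bond to the alkyne carbon can give more than one saddle point, and only one of them is given here, so its barrier is not shown to be the lowest; in a check of twelve reactions of ester and ketone alkynes (b3lyp-d3bj with def2-svp, three starts each, one group turned) two or three were found, the next about as high as the lowest on ten.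

What should we expect from these structures alone? The forecaster reasoned that the ring would hold the diene in its reactive geometry, with no conformational penalty to pay. The methyl group on C3 should help the diene donate into the alkyne. The acetyl group on C7 should lower the alkyne's empty orbital and give a modest acceleration. The forecaster judged the alkyne to be moderately activated, and it inferred its barrier from that. The forecaster reasoned that trading pi bonds for new single bonds would release energy. It argued that the bicyclic frame would give some of that back. It concluded that the step would still be clearly exothermic at the electronic level.

The setting, unless another is named: electronic energy, ωB97M-V/def2-TZVP//B3LYP-D3(BJ)/def2-SVP, the gas phase, with a barrier measured from the separated molecules. On that footing the calculation finds a 14.9 kcal/mol barrier in electronic energy above the separated molecules at ωB97M-V/def2-TZVP//B3LYP-D3(BJ)/def2-SVP in the gas phase. The blind forecast of 18.0 kcal/mol for the barrier in electronic energy above the separated molecules at ωB97M-V/def2-TZVP//B3LYP-D3(BJ)/def2-SVP in the gas phase proved 3.1 kcal/mol too high.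

From here we walk through the kinds of energy for this one saddle point. Zero-point energy is the first correction, and it brings us to a 16.3 kcal/mol barrier in electronic energy with zero-point energy above the separated molecules at ωB97M-V/def2-TZVP//B3LYP-D3(BJ)/def2-SVP in the gas phase. Enthalpy comes next, with a 15.7 kcal/mol barrier in enthalpy above the separated molecules at ωB97M-V/def2-TZVP//B3LYP-D3(BJ)/def2-SVP in the gas phase. Free energy then gives a 28.9 kcal/mol barrier in free energy (harmonic, 1 atm) above the separated molecules at ωB97M-V/def2-TZVP//B3LYP-D3(BJ)/def2-SVP in the gas phase. Treating the low modes after Grimme, we reach a 29.5 kcal/mol barrier in free energy (low modes after Grimme, 1 atm) above the separated molecules at ωB97M-V/def2-TZVP//B3LYP-D3(BJ)/def2-SVP in the gas phase. The standard state of a free energy for dissolved species is the fixed reference concentration, the same for every partner, at which that free energy is quoted. Going over to that reference gives a 27.0 kcal/mol barrier in free energy (harmonic, 1 M) above the separated molecules at ωB97M-V/def2-TZVP//B3LYP-D3(BJ)/def2-SVP in the gas phase. With the low modes after Grimme, the same reference gives a 27.7 kcal/mol barrier in free energy (low modes after Grimme, 1 M) above the separated molecules at ωB97M-V/def2-TZVP//B3LYP-D3(BJ)/def2-SVP in the gas phase.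

Now the starting point of the count. The next barrier on the board is a 19.7 kcal/mol barrier in electronic energy above the complex of the two partners at ωB97M-V/def2-TZVP//B3LYP-D3(BJ)/def2-SVP in the gas phase. In free energy the same complex gives a 22.7 kcal/mol barrier in free energy (harmonic, 1 atm) above the complex of the two partners at ωB97M-V/def2-TZVP//B3LYP-D3(BJ)/def2-SVP in the gas phase. How far apart do the two zeros lie? Counted from the complex of the two partners the barrier in electronic energy at B3LYP-D3(BJ)/def2-SVP in the gas phase is 6.5 kcal/mol higher than counted from the separated molecules. The depth of the complex is no sharp number here: in a double-zeta basis close partners borrow each other's basis functions, and that lowers both the complex and the transition state by a few kcal/mol against the separated molecules.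

Where does the step lead? The two sides have a -40.6 kcal/mol reaction energy in electronic energy between the separate, relaxed molecules of the two sides at ωB97M-V/def2-TZVP//B3LYP-D3(BJ)/def2-SVP in the gas phase. The blind forecast of -40.0 kcal/mol for the reaction energy in electronic energy between the separate, relaxed molecules of the two sides at ωB97M-V/def2-TZVP//B3LYP-D3(BJ)/def2-SVP in the gas phase proved 0.6 kcal/mol too high, which counts as a hit. The path has a -35.8 kcal/mol reaction energy in electronic energy between the minima at the two ends of the path at ωB97M-V/def2-TZVP//B3LYP-D3(BJ)/def2-SVP in the gas phase. Its minima also carry a -34.1 kcal/mol reaction energy in electronic energy between the minima at the two ends of the path at B3LYP-D3(BJ)/def2-SVP in the gas phase.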